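Look at `C[C:5](C)([CH:9]=O)[C:7](N)=[O:8]` and its product `C[C:5](C)=[C:7](N)[O:8][CH:9]=O`, and put yourself in the seat of somebody who has only these two drawings. The forecaster thought first of a formyl group that changes its seat from carbon to oxygen. You can read the bookkeeping off the structures yourself. C5-C9 breaks, and C9-O8 forms. Between the same two drawings C7-C5 rises to a double bond, and C7-O8 drops to a single bond. The reacting atoms C5, C7, O8 and C9 form a ring of four atoms at the transition state.

How high would the barrier be? The forecaster reasoned that an acyl carbon should migrate more easily than an alkyl carbon would. It reasoned that the carbonyl carbon has an empty orbital that could accept a lone pair of the amide oxygen. The small formyl group was expected to be a good migrating group. The forecaster argued that the amino group on C7 should make O8 a better nucleophile. Against these helps, the forecaster thought that the small ring would cost energy, and that a product lying above the reactant would add to the cost.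

What would the transition state look like? The forecaster reasoned that a product of higher energy should give a transition state that resembles the product. The breaking bond was expected to be clearly stretched, and the forming bond was expected to be fairly well made though longer than an ordinary ester bond. The forecaster argued that the tight ring should keep both distances from growing very long.

The RGD1 data set reports no path followed from this saddle point at a DFT level; it assigned the saddle point to this reaction with a trained classifier. The saddle point and the energies are the set's: electronic energies at B3LYP-D3/TZVP in the gas phase, each side as the set optimised it. Ours, at B3LYP-D3(BJ)/def2-SVP on the set's geometries, are the bond orders (Wiberg, IAO basis) and the IAO charges.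

Now to the geometry, one bond at a time. For the forming bond the optimised saddle point has C9-O8 at 1.69 Å at the transition state. On that distance, the forecast of 1.75 Å for C9-O8 was 0.06 Å too long, which counts as a hit. And the breaking bond? The same structure shows C5-C9 at 2.13 Å. The forecast of 2.02 Å for C5-C9 was 0.11 Å too short, which counts as a hit.

Lengths are one measure, and bond orders are another. The ring holds C9-O8 with a bond order of 0.55 and C5-C9 with a bond order of 0.34. The two bonds that only change their order appear as C7-C5 with a bond order of 1.24 and C7-O8 with a bond order of 1.18. How far has each of the forming and breaking bonds come? C9-O8 has made 49% of its change in bond order, and C5-C9 has made 64% of its change in bond order. On average the two forming and breaking bonds stand at 57% of their change in bond order. As to the place of the saddle point between the two sides, the blind forecast that the transition state would be late does not hold: the saddle point is central.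

That leaves the energies. The calculation gives an 18.4 kcal/mol reaction energy. For the way back you have a 34.3 kcal/mol reverse barrier above the product. In the forward direction the computed result is a barrier above the reactant that comes to 52.7 kcal/mol. Concerning this height, the blind forecast of 46.0 kcal/mol for the barrier was 6.7 kcal/mol too low.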